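The forecaster pictured hydrogens moving from one molecule to the other on seeing these structures: `[BH3-:1][NH3+:4].c1cc(C[CH:8]=[O:2])ccn1>>[BH2:1][NH2:4].c1cc(C[CH2:8][OH:2])ccn1`.

The step drawn here, read from left to right, is a transfer of two hydrogens from an amine borane to a carbonyl group.

What is there to work with? Partner A is `[BH3-:1][NH3+:4]`, which bears B1, H1, N4 and H4, and partner B is `[O:2]=[CH:8]Cc1ccncc1`, which bears O2 and C8. In partner A, B1 carries H1 and N4 carries H4. In partner B, C8 is double-bonded to O2. One methylene group links the carbonyl group to a six-membered ring with one ring nitrogen. Across the step, H4-O2 and H1-C8 form, while H4-N4 and B1-H1 break.

Where should the transition state lie? The forecaster argued that two weak bonds should give way to a strong carbon-hydrogen bond and a strong oxygen-hydrogen bond. It concluded that the step should be exothermic and that the transition state should lie early.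

What should the barrier be? The forecaster judged that an aldehyde should accept a hydride readily. It reasoned that the transfer would still demand rehybridisation at boron, nitrogen, carbon and oxygen at once. The forecaster guessed a figure for the barrier from these two points.

What should the lengths be? The forecaster reasoned that the boron-hydrogen bond should be the weaker one and the carbonyl carbon the better acceptor. It expected the hydride transfer to be more advanced than the proton transfer. The forecaster guessed a length for H1-C8 from that. It expected H4-O2 to stay long at the saddle point.

How high is the climb? Barriers are counted from the complex of the two partners; unless something else is named they are given in enthalpy, in the gas phase, at ωB97X-D/def2-TZVP//B3LYP-D3(BJ)/def2-SVP. The calculation gives a barrier in enthalpy above the complex of the two partners at ωB97X-D/def2-TZVP//B3LYP-D3(BJ)/def2-SVP in the gas phase that comes to 9.7 kcal/mol. The blind forecast of 21.0 kcal/mol for the barrier in enthalpy above the complex of the two partners at ωB97X-D/def2-TZVP//B3LYP-D3(BJ)/def2-SVP in the gas phase was 11.3 kcal/mol too high.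

How do the two ends of the path compare? Between them lies a reaction energy in enthalpy between the minima at the two ends of the path at ωB97X-D/def2-TZVP//B3LYP-D3(BJ)/def2-SVP in the gas phase that comes to -18.5 kcal/mol.

What do the partners spend on reaching the saddle point? The electronic distortion energy of partner A at B3LYP-D3(BJ)/def2-SVP in the gas phase, 19.9 kcal/mol, is larger than that of partner B, 15.0 kcal/mol. Against that stands an electronic interaction energy of -40.6 kcal/mol between the two distorted partners at the transition state at B3LYP-D3(BJ)/def2-SVP in the gas phase.

Which pairing of frontier orbitals lies closer? The gap from the HOMO of partner A to the LUMO of partner B at B3LYP-D3(BJ)/def2-SVP, 6.3 eV, is smaller than the gap from the HOMO of partner B to the LUMO of partner A at B3LYP-D3(BJ)/def2-SVP, 7.1 eV.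

Now the carbon-hydrogen bond in the making. The path ends with H1-C8 at 1.11 Å at the product end of the path, and the optimised saddle point has H1-C8 at 1.38 Å at the transition state. The forecast of 1.50 Å for H1-C8 was 0.12 Å too long.

The oxygen-hydrogen bond is the next question. In the calculation the product end has H4-O2 at 0.97 Å at the product end of the path, and the saddle point has H4-O2 at 1.38 Å at the transition state. The forecast of 1.55 Å for H4-O2 was 0.17 Å too long.

What of the two bonds that break? The bond to boron runs from B1-H1 at 1.23 Å at the reactant end of the path to B1-H1 at 1.38 Å at the transition state. The bond to nitrogen runs from H4-N4 at 1.03 Å at the reactant end of the path to H4-N4 at 1.14 Å at the transition state.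

The last question is the place of the saddle point on the path. By bond order is meant the Wiberg bond order in the IAO basis, at B3LYP-D3(BJ)/def2-SVP. The two bonds between heavy atoms carry a C8-O2 bond order of 1.38 at the transition state and a B1-N4 bond order of 0.92. The bond order of H4-O2 at the transition state, 0.28, is smaller than that of H1-C8, 0.44. H1-C8 has covered 46% of the way to its product bond order at the transition state, and B1-H1 has covered 48% of the way to its product bond order. H4-O2 has covered 30% of the way to its product bond order, and H4-N4 has covered 29% of the way to its product bond order. On average the four forming and breaking bonds stand at 38% of their change in bond order. The blind forecast that the transition state would be early holds: the saddle point is early.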